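`C[C:8](C)(N)[CH:5]([OH:7])[C:1](C)(C)[CH3:9]`

Start with C5, class. It carries a hydroxyl group, which is O7 with its hydrogen H7, and one further hydrogen. On one side of it stands C1 with three methyl groups, one of them C9. On the other side stands C8 with two methyl groups and an amino group. Here is the step: `C[C:8](C)(N)[CH:5]([OH:7])[C:1](C)(C)[CH3:9]>>C[C:8](C)(N)[C:1](C)(C)[CH:5]=[O:7].[CH4:9]`.

What has to change? Read the two sides against each other. C9-H7 forms and C8-C1 forms, two new bonds. O7-H7, C8-C5 and C1-C9 break, and C5-O7 rises to a double bond. So H7 ends up on C9, that methyl group leaves as `C`, and C8 now sits on C1 in `CC(C)(N)C(C)(C)C=O`. All of this belongs to one step.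

The saddle point and the minima on both sides were optimised at B3LYP-D3(BJ)/def2-SVP in the gas phase, and at that saddle point the reacting atoms form a ring of six atoms. Every other level you meet today is a single point on those same geometries. How high is the barrier, then? And how far does its number differ from level to level?

Unless something else is named, an energy here is an electronic energy at B3LYP-D3(BJ)/def2-SVP in the gas phase, and a barrier is counted from the minimum at the reactant end of the path. On that footing the calculation gives a 77.8 kcal/mol barrier in electronic energy above the minimum at the reactant end of the path at B3LYP-D3(BJ)/def2-SVP in the gas phase. Stay on those geometries and take the next level, which comes to a 77.8 kcal/mol barrier in electronic energy above the minimum at the reactant end of the path at B3LYP/def2-SVP//B3LYP-D3(BJ)/def2-SVP in the gas phase. The next one on the same structures yields an 87.5 kcal/mol barrier in electronic energy above the minimum at the reactant end of the path at M06-2X/def2-TZVP//B3LYP-D3(BJ)/def2-SVP in the gas phase. The remaining level gives an 86.2 kcal/mol barrier in electronic energy above the minimum at the reactant end of the path at ωB97M-V/def2-TZVP//B3LYP-D3(BJ)/def2-SVP in the gas phase.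

Now the step as a whole: how do the two minima stand to each other? The level of the geometries has a 5.1 kcal/mol reaction energy in electronic energy between the minima at the two ends of the path at B3LYP-D3(BJ)/def2-SVP in the gas phase. In the same order as before, the single points start with a 3.5 kcal/mol reaction energy in electronic energy between the minima at the two ends of the path at B3LYP/def2-SVP//B3LYP-D3(BJ)/def2-SVP in the gas phase. Next in line stands a 7.8 kcal/mol reaction energy in electronic energy between the minima at the two ends of the path at M06-2X/def2-TZVP//B3LYP-D3(BJ)/def2-SVP in the gas phase. The remaining one comes to a 6.5 kcal/mol reaction energy in electronic energy between the minima at the two ends of the path at ωB97M-V/def2-TZVP//B3LYP-D3(BJ)/def2-SVP in the gas phase.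

So how far does each barrier lie from the one at the level of the geometries? Take the levels in the same order again. Going from B3LYP-D3(BJ)/def2-SVP to B3LYP/def2-SVP//B3LYP-D3(BJ)/def2-SVP, in electronic energy in the gas phase, moves the barrier, counted from the minimum at the reactant end of the path, by 0.0 kcal/mol, which counts as about the same. As for the second single point, going from B3LYP-D3(BJ)/def2-SVP to M06-2X/def2-TZVP//B3LYP-D3(BJ)/def2-SVP, in electronic energy in the gas phase, raises the barrier, counted from the minimum at the reactant end of the path, by 9.8 kcal/mol. And for the third, going from B3LYP-D3(BJ)/def2-SVP to ωB97M-V/def2-TZVP//B3LYP-D3(BJ)/def2-SVP, in electronic energy in the gas phase, raises the barrier, counted from the minimum at the reactant end of the path, by 8.4 kcal/mol.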